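The problem as it is set: take the step `C[C:8](=[C:1]=O)[CH2:2][O:7]N>>C[C:8]([C:1](=O)[O:7]N)=[CH2:2]`. How high is the barrier above the reactant, and how long are O7-C1 and C2-O7 at the transition state?

The RGD1 data set gives the saddle point and the energies: electronic energies at B3LYP-D3/TZVP in the gas phase, each side as the set optimised it. Ours, on the set's geometries, are the bond orders (Wiberg, IAO basis) and the IAO charges, at B3LYP-D3(BJ)/def2-SVP. The set assigned the saddle point to this reaction with a trained classifier, and it reports no path followed from it at a DFT level.

I read the structures before anything else. In the reactant O7 is bonded to the methylene carbon C2, and C8 carries a methyl group and a double bond to the ketene carbon C1. In the product O7 is bonded to C1. So O7-C1 forms and C2-O7 breaks. C8-C1 drops to a single bond, and C2-C8 rises to a double bond. The four reacting atoms are C2, C8, C1 and O7, so the transition state is a ring of four atoms. I commit to that shape.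

What would one say from the structures alone? A forecaster expected a strong release of energy from the ketene to the conjugated ester. It reasoned that the saddle point should therefore come early, with the new bond to C1 still longer than the stretched old bond to C2. The forecaster thought that an oxygen lone pair would ease the shift. It reasoned that the compressed four-membered ring should nevertheless keep the barrier up.

Now the energies. For the climb the calculation gives a barrier above the reactant that comes to 44.3 kcal/mol. On the barrier: the blind forecast of 37.0 kcal/mol for the barrier was 7.3 kcal/mol too low. Between the two sides the calculation gives a reaction energy that comes to -23.7 kcal/mol. For the way back it gives a reverse barrier above the product that comes to 68.0 kcal/mol.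

Next the geometry of the ring. The calculation places 1.72 Å for O7-C1 and 1.91 Å for C2-O7 at the transition state. On the forming bond: the forecast of 1.98 Å for O7-C1 was 0.26 Å too long. On the breaking bond: the forecast of 1.88 Å for C2-O7 was 0.03 Å too short, which counts as a hit.

How far has each bond come? By the bond orders, O7-C1 has made 51% of its change in bond order, and C2-O7 has made 51% of its change in bond order. On the position of the saddle point: the transition state is central.

Answer: a barrier of 44.3 kcal/mol above the reactant at B3LYP-D3/TZVP; O7-C1 at 1.72 Å and C2-O7 at 1.91 Å at the transition state.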